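Notes to self on `C/[CH:5]=[C:7](/C)[C:2](=O)[CH2:9]C>>C[CH:5]([C:7](C)=[C:2]=O)[CH2:9]C`. What sits where, read off the drawing: C2 is the carbonyl carbon, bonded to its oxygen, to C7 and to C9. C9 is the methylene carbon of the ethyl group. C7 is an alkene carbon with a methyl group, double-bonded to C5. C5 carries one hydrogen and one methyl group. The reactant is `C/C=C(/C)C(=O)CC` and the product is `CCC(C)C(C)=C=O`, a single molecule on each side.

Which bonds have to change? C9-C2 breaks and C9-C5 forms, so the ethyl group sits on the carbonyl carbon in the reactant and on the old alkene carbon in the product. C7-C5 drops to a single bond. C2-C7 rises to a double bond, which leaves C2 double-bonded to both C7 and oxygen in the product. The four reacting atoms C9, C2, C7 and C5 form a four-membered ring at the saddle point.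

Now the guesses made from the structures alone. The forecaster reasoned that a saturated migrating carbon has no orbital able to bridge both termini comfortably, so it expected both partial bonds to be long at the transition state. The forecaster argued that the breaking bond is a strong, unactivated single bond between carbons and that the barrier should therefore sit above those of ordinary pericyclic steps. The forecaster judged the methyl groups to be of small help. It reasoned that the product gives up the conjugation of the reactant and should lie above it, so the saddle point would come late. From that the forecaster concluded that the breaking bond should be stretched substantially while the new bond would still be long, with the breaking one further along.

How long are the two partial bonds in the four-membered ring? The calculation gives this comparison: C9-C2 at the transition state, 2.06 Å, is shorter than C9-C5, 2.25 Å. On the forming bond, the blind forecast of 2.30 Å for C9-C5 at the transition state is 0.05 Å longer than the calculated value and counts as a hit. On the breaking bond, the forecast of 2.20 Å for C9-C2 is 0.14 Å longer than the calculated value and counts as a hit.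

How far has each bond come? A word on definitions: the bond orders are of Wiberg's kind, in the IAO basis and the charges are IAO charges, at B3LYP-D3(BJ)/def2-SVP on the data set's geometries. The calculation gives a C9-C5 bond order of 0.37 at the transition state and a C9-C2 bond order of 0.45. As shares of the change, C9-C5 stands at 37% of its change in bond order, and C9-C2 stands at 54% of its change in bond order. On the two changing bonds: the blind forecast that C9-C2 would be further along than C9-C5 at the transition state has the numbers leaning in its favour: they put C9-C2 ahead, though not by enough on every measure for a firm call. For the pair as a whole, the two forming and breaking bonds have made 46% of their change in bond order on average at the transition state. On where the saddle point stands between the two sides, the transition state is central. The backbone of the ring shows a C2-C7 bond order of 1.43 at the transition state and a C7-C5 bond order of 1.26.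

Where does the charge sit on the migrating carbon and its two partners? The calculation gives C9 with a charge of -0.35 e, C2 with a charge of 0.35 e and C5 with a charge of 0.04 e.

Only now the energies. Convention for these notes: the level is B3LYP-D3/TZVP in the gas phase and the energies are given in electronic energy, unless something else is named; a barrier is counted from the reactant as the data set optimised it on its own. The energies are the RGD1 data set's own, at B3LYP-D3/TZVP; the set assigned the saddle point to this reaction with a trained classifier and reports no path followed from it at a DFT level; bond orders and charges are ours, at B3LYP-D3(BJ)/def2-SVP on the data set's geometries. How high is the climb? The calculation gives a barrier of 86.3 kcal/mol in electronic energy at B3LYP-D3/TZVP in the gas phase (above the reactant as the data set optimised it on its own). On the barrier, the blind forecast of 55.0 kcal/mol for the barrier in electronic energy at B3LYP-D3/TZVP in the gas phase (above the reactant as the data set optimised it on its own) lies 31.3 kcal/mol under the calculated value. How do the two sides compare? The calculation gives a reaction energy of 7.0 kcal/mol in electronic energy at B3LYP-D3/TZVP in the gas phase (between the molecules of the two sides, each as the data set optimised it on its own). For the way back, the calculation gives a 79.3 kcal/mol reverse barrier in electronic energy at B3LYP-D3/TZVP in the gas phase (above the product as the data set optimised it on its own).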